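A: Read the groups off the drawing: `COc1ccccc1[C:7]1=[C:3](Cl)[CH2:2][O:1][C:4](=O)[CH2:8]1>>COc1ccccc1[C:7]([C:3](Cl)=[CH2:2])=[CH2:8].O=[C:4]=[O:1]`. The left-hand molecule has a six-membered ring. C7 carries a methoxyphenyl group, and C3, its partner in the ring double bond, carries the chlorine.

B: And the other ring atoms?

A: C2 is a methylene group between C3 and O1. C8 is a methylene group between C7 and C4, and C4 is the carbonyl carbon, bonded to O1.

B: What has to happen to reach the right-hand side?

A: C8-C4 breaks and C2-O1 breaks. C8-C7 rises to a double bond, C3-C2 rises to a double bond, and C7-C3 drops to a single bond. O1-C4 rises to a double bond, and C4 leaves with both its oxygens as carbon dioxide. The step drawn here, read from left to right, is a retro-hetero-Diels-Alder loss of carbon dioxide from a 3,6-dihydro-2-pyranone to a diene.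

B: That leaves two questions. How high is the saddle point of this step? And how much does that number depend on the kind of energy quoted?

A: We need a convention for that: unless something else is named, an energy here is an electronic energy at ωB97M-V/def2-TZVP on geometries from B3LYP-D3(BJ)/def2-SVP in the gas phase, and a barrier is counted from the reactant at its lowest located minimum. For this step the calculation finds a barrier of 46.9 kcal/mol in electronic energy above the reactant at its lowest located minimum at ωB97M-V/def2-TZVP//B3LYP-D3(BJ)/def2-SVP in the gas phase.

B: Add the zero-point energy.

A: The step then carries a barrier of 44.2 kcal/mol in electronic energy with zero-point energy above the reactant at its lowest located minimum at ωB97M-V/def2-TZVP//B3LYP-D3(BJ)/def2-SVP in the gas phase.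

B: Thermal terms next. What is meant by enthalpy here?

A: The enthalpy of activation is the difference in enthalpy between the transition state and the reactant. Here the calculation has a barrier of 44.3 kcal/mol in enthalpy above the reactant at its lowest located minimum at ωB97M-V/def2-TZVP//B3LYP-D3(BJ)/def2-SVP in the gas phase.

B: And free energy?

A: The same saddle point comes out with a barrier of 44.9 kcal/mol in free energy (harmonic, 1 atm) above the reactant at its lowest located minimum at ωB97M-V/def2-TZVP//B3LYP-D3(BJ)/def2-SVP in the gas phase.

B: Low modes?

A: Their treatment brings a barrier of 44.5 kcal/mol in free energy (low modes after Grimme, 1 atm) above the reactant at its lowest located minimum at ωB97M-V/def2-TZVP//B3LYP-D3(BJ)/def2-SVP in the gas phase.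

B: The standard state is still open.

A: Changing it gives a barrier of 44.9 kcal/mol in free energy (harmonic, 1 M) above the reactant at its lowest located minimum at ωB97M-V/def2-TZVP//B3LYP-D3(BJ)/def2-SVP in the gas phase. Alongside stands a barrier of 44.5 kcal/mol in free energy (low modes after Grimme, 1 M) above the reactant at its lowest located minimum at ωB97M-V/def2-TZVP//B3LYP-D3(BJ)/def2-SVP in the gas phase.

B: Where does the step lead?

A: The path ends with a 0.6 kcal/mol reaction energy in electronic energy between the minima at the two ends of the path at ωB97M-V/def2-TZVP//B3LYP-D3(BJ)/def2-SVP in the gas phase. The step shows a -0.5 kcal/mol reaction energy in electronic energy between the minima at the two ends of the path at B3LYP-D3(BJ)/def2-SVP in the gas phase.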